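`C[C:8]1=[CH:6][C@H:9](Cl)[O:5]1`

O5-C9, O5-C8, C6-C9 and C8-C6 are the four bonds you have to watch in `C[C:8]1=[CH:6][C@H:9](Cl)[O:5]1>>C[C:8](/[CH:6]=[CH:9]/Cl)=[O:5]`. As drawn, from left to right, this step is a four-electron ring opening of a 2H-oxete.

What are you looking at on the left? Read `C[C:8]1=[CH:6][C@H:9](Cl)[O:5]1` as a four-membered ring of one oxygen and three carbons. O5 is joined to C8 and to C9, and C6 stands between C8 and C9, which means that all four ring atoms are reacting atoms. The ring holds one double bond, C8-C6.

What sits on these atoms? C8 carries a methyl group, C6 carries one hydrogen, and O5 carries nothing beyond its two ring bonds. C9 is the saturated ring carbon: it bears a chlorine and a hydrogen, and it is drawn as a stereocentre with one defined configuration.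

Now take the list of changes, bond by bond. O5-C9 breaks, and with it the ring opens. O5-C8 rises to a double bond. C6-C9 rises to a double bond. C8-C6 drops to a single bond. Does any new connection appear between atoms that were apart in the reactant? You will find none: one connection is lost, and the other three stay in place with a new bond order. The methyl group, the chlorine and the hydrogens all stay on the carbons that carried them.

What is new on the right, in `C[C:8](=[O:5])/[CH:6]=[CH:9]/Cl`? You now have an open chain with a ketone at C8 and an alkene that bears the chlorine at its far end, drawn with C8 and the chlorine on opposite sides of the double bond. C9 is now a trigonal carbon and the stereocentre is gone.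

Counted from the reactant at its lowest located minimum; in this class one molecule passes through the saddle point; all at B3LYP-D3(BJ)/def2-SVP in the gas phase, the geometries and harmonic frequencies too. Vibrations keep half a quantum each even at absolute zero: the zero-point energy; its change on the way to the saddle point goes into the barrier. In electronic energy 19.6 kcal/mol, with zero-point energy 18.1 kcal/mol: this reaction's correction comes to -1.5 kcal/mol. 212 reactions of the class are counted: their median correction is -1.8 kcal/mol, and four of five run from -2.0 kcal/mol to -1.3 kcal/mol. What to try on a further reaction of the class: take off 1.8 kcal/mol, allow a margin of 0.5 kcal/mol; at least four cases in five stayed inside that. 19.6 kcal/mol less 1.8 kcal/mol leaves 17.8 kcal/mol; computed: 18.1 kcal/mol; the gap, 0.3 kcal/mol, lies inside the margin.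

How often such an estimate holds was counted on some computed cases of the class; for further cases it may hold less often.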